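Let us put on the board what the forecaster could see, and what it could not. It saw the two drawn structures, the list of bonds that change, and the question. It saw no energy, no length, no bond order from any calculation.

Here is the reactant, `[H]/N=C(\C)[C:8]12O[CH:1]1[CH:2]=[CH:7]2`. A three-membered ring made of the oxygen, C1 and C8 shares the C8-C1 edge with a four-membered ring made of C8, C1, C2 and C7. C8 also carries the imine group with its methyl. Here is the product, `[H]/N=C(\C)[c:8]1o[cH:1][cH:2][cH:7]1`. There the oxygen, C1, C2, C7 and C8 make up one five-membered ring. The only bond that breaks is C8-C1, the shared edge, and no bond forms. So the two small rings open into the one ring in the same step.

Now the reasoning from the structures alone. The forecaster reasoned that the product sheds two small fused rings and picks up the stabilisation of a delocalised five-membered ring, so it expected a large driving force. From that driving force it concluded that the saddle point should come early on the path. The forecaster thought that only a limited stretch of the shared edge would be needed before the system slides toward the product. For the barrier, the forecaster argued that the cost of cleaving the bond should be softened from several sides. It expected the bridging oxygen to donate a lone pair toward the centre developing at C8, and it expected the imine group on C8 to conjugate with that same centre. It thought that the ring double bond between C2 and C7 would conjugate into the opening bond too. The forecaster concluded that the barrier should be low for a ring opening of this kind.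

We turn to the calculation, and we start with the geometry of the shared edge. The optimised structures have a C8-C1 distance of 1.47 Å at the reactant end of the path and a C8-C1 distance of 1.93 Å at the transition state. On this length, the forecast of 2.00 Å for C8-C1 is 0.07 Å longer than the calculated value and counts as a hit.

How far has the bond come in electronic terms? A word on definitions: charges are IAO charges and bond orders are Wiberg bond orders in the IAO basis, at B3LYP-D3(BJ)/def2-SVP. The saddle point shows a bond order of 0.32 for C8-C1 at the transition state, and C8-C1 has made 74% of its change in bond order. The neighbours in the ring stand at a bond order of 1.12 for C8-C7, a bond order of 1.64 for C7-C2 and a bond order of 1.01 for C1-C2. For the course of the change, along the path the bonds change in one stage. Regarding the place of the saddle point on the path, the blind forecast that the transition state would be early does not hold: the saddle point is late.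

What remains is the height. Our convention for energies: barriers are counted from the minimum at the reactant end of the path; unless something else is named they are given in electronic energy, in the gas phase, at ωB97M-V/def2-TZVP//B3LYP-D3(BJ)/def2-SVP. Between the two ends the calculation finds a -68.7 kcal/mol reaction energy in electronic energy between the minima at the two ends of the path at ωB97M-V/def2-TZVP//B3LYP-D3(BJ)/def2-SVP in the gas phase. For the climb itself, with the saddle point and the minima on both sides kept as optimised at B3LYP-D3(BJ)/def2-SVP, the barrier in electronic energy above the minimum at the reactant end of the path in the gas phase comes to 36.3 kcal/mol at B3LYP-D3(BJ)/def2-SVP, 39.9 kcal/mol at M06-2X/def2-TZVP and 39.6 kcal/mol at ωB97M-V/def2-TZVP. The blind forecast of 14.0 kcal/mol for the barrier in electronic energy above the minimum at the reactant end of the path at ωB97M-V/def2-TZVP//B3LYP-D3(BJ)/def2-SVP in the gas phase lies 25.6 kcal/mol under the calculated value.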